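How high is the barrier of the step `C/[N:2]=[N+:7](\C)[N-:5]C(=O)C(F)F.C[C:4]#[CH:9]>>C[N:2]1[N:7](C)[N:5](C(=O)C(F)F)[C:4](C)=[CH:9]1`, and how does that number differ from level to level?

Two bonds have to be made: N2-C9 and N5-C4. N2-N7 drops to a single bond, and C9-C4 drops to a double bond. No bond breaks as drawn. As drawn, from left to right, this step is a 1,3-dipolar cycloaddition of an azimine to an alkyne.

N2 carries a methyl group and is joined by a double bond to N7, which carries another methyl group and the formal positive charge. N5 carries the formal negative charge and the difluoroacetyl group. The alkyne has a methyl group on C4 and a hydrogen on C9. N2 therefore pairs with the hydrogen-bearing end C9, and N5 with the methyl-bearing end C4. The product is a five-membered ring of N2, N7, N5, C4 and C9, with a double bond between C4 and C9.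

The saddle point and the minima on both sides were optimised at B3LYP-D3(BJ)/def2-SVP, and every other level is a single point on those geometries. At the saddle point the reacting atoms form a ring of five atoms. What does each other level do to the barrier? How high does the barrier then stand at each level? And what reaction energy belongs to each?

The level is B3LYP-D3(BJ)/def2-SVP in the gas phase and the energies are given in electronic energy, unless something else is named; a barrier is counted from the separated molecules.

The shifts open with a change of basis set alone: set against B3LYP-D3(BJ)/def2-SVP, B3LYP-D3(BJ)/6-31G(d)//B3LYP-D3(BJ)/def2-SVP moves the barrier, counted from the separated molecules, by 0.8 kcal/mol, which counts as about the same, both in electronic energy in the gas phase. Then a new functional enters, with a new basis set: set against B3LYP-D3(BJ)/def2-SVP, M06-2X/6-311+G(d,p)//B3LYP-D3(BJ)/def2-SVP raises the barrier, counted from the separated molecules, by 6.0 kcal/mol, both in electronic energy in the gas phase. That functional with another basis set comes next: set against B3LYP-D3(BJ)/def2-SVP, M06-2X/def2-TZVP//B3LYP-D3(BJ)/def2-SVP raises the barrier, counted from the separated molecules, by 8.5 kcal/mol, both in electronic energy in the gas phase. A third functional, on the basis set of the geometry's own level, stands here: set against B3LYP-D3(BJ)/def2-SVP, PBE0-D3(BJ)/def2-SVP//B3LYP-D3(BJ)/def2-SVP moves the barrier, counted from the separated molecules, by 0.8 kcal/mol, which counts as about the same, both in electronic energy in the gas phase. A fourth functional closes the series: set against B3LYP-D3(BJ)/def2-SVP, ωB97X-D/6-311+G(d,p)//B3LYP-D3(BJ)/def2-SVP raises the barrier, counted from the separated molecules, by 7.4 kcal/mol, both in electronic energy in the gas phase.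

Now the barriers themselves, in the same order. On the geometries optimised at B3LYP-D3(BJ)/def2-SVP, the saddle point's and those of the minima on both sides, the barrier in electronic energy above the separated molecules in the gas phase comes to 5.5 kcal/mol at B3LYP-D3(BJ)/def2-SVP, 4.7 kcal/mol at B3LYP-D3(BJ)/6-31G(d), 11.6 kcal/mol at M06-2X/6-311+G(d,p), 14.0 kcal/mol at M06-2X/def2-TZVP, 4.7 kcal/mol at PBE0-D3(BJ)/def2-SVP and 12.9 kcal/mol at ωB97X-D/6-311+G(d,p).

The ring product remains. For the step as a whole, the calculation has a -65.4 kcal/mol reaction energy in electronic energy between the separate, relaxed molecules of the two sides at B3LYP-D3(BJ)/def2-SVP in the gas phase. Beside it stands a -64.7 kcal/mol reaction energy in electronic energy between the separate, relaxed molecules of the two sides at B3LYP-D3(BJ)/6-31G(d)//B3LYP-D3(BJ)/def2-SVP in the gas phase. Next come a -61.6 kcal/mol reaction energy in electronic energy between the separate, relaxed molecules of the two sides at M06-2X/6-311+G(d,p)//B3LYP-D3(BJ)/def2-SVP in the gas phase and a -59.2 kcal/mol reaction energy in electronic energy between the separate, relaxed molecules of the two sides at M06-2X/def2-TZVP//B3LYP-D3(BJ)/def2-SVP in the gas phase. The series ends with a -73.3 kcal/mol reaction energy in electronic energy between the separate, relaxed molecules of the two sides at PBE0-D3(BJ)/def2-SVP//B3LYP-D3(BJ)/def2-SVP in the gas phase and a -62.2 kcal/mol reaction energy in electronic energy between the separate, relaxed molecules of the two sides at ωB97X-D/6-311+G(d,p)//B3LYP-D3(BJ)/def2-SVP in the gas phase.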